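Study notes, one step. Start at the reactant end of the path, with every bond still as drawn: `COC[C@@]1(C)C[C@:6]2(C)[N:1]=[CH:3][C@H:2]1[N:7]=[N:8]2>>COC[C@@]1(C)C[C:6](C)=[N:1][CH:3]=[CH:2]1.[N:7]#[N:8]`.

As drawn, from left to right, this step is a retro-Diels-Alder loss of dinitrogen from the bicyclic adduct of an azine and an alkene.

The reactant, `COC[C@@]1(C)C[C@:6]2(C)[N:1]=[CH:3][C@H:2]1[N:7]=[N:8]2`, is a bicycle with C6 and C2 as its two bridgeheads. Three two-atom bridges run between them: N1 and C3, joined by a double bond; N7 and N8, also joined by a double bond; and a carbon pair, made of a methylene group on C6 and a quaternary carbon on C2. That gives three six-membered rings as drawn, and one of them, C6, N1, C3, C2, N7, N8, holds all the labelled atoms.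

Now the reacting atoms, one at a time. C6 carries a methyl group and no hydrogen; its other neighbours are N1, N8 and the ring methylene. C2 carries one hydrogen; its other neighbours are C3, N7 and the quaternary carbon. That quaternary carbon stands directly next to C2 and bears a methyl group and a methoxymethyl group, whose ether oxygen is the one oxygen in the molecule. C3 carries one hydrogen. N1, N7 and N8 carry no substituent. C6 and C2 are stereocentres in the reactant, and in the product neither is.

Two bonds break: C6-N8 and N7-C2. That frees the nitrogen bridge as dinitrogen, `[N:7]#[N:8]`. No new bond joins atoms that were apart in the reactant; the drawn change among the remaining atoms is one of bond order. C6-N1 rises to a double bond. C3-N1 drops to a single bond. C2-C3 rises to a double bond. N8-N7, drawn double in the reactant, is the triple bond of dinitrogen in the product.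

The organic product, `COC[C@]1(C)[CH:2]=[CH:3][N:1]=[C:6](C)C1`, keeps one six-membered ring: N1, C6, the methylene, the quaternary carbon, C2, C3. C6 keeps its methyl group and is now doubly bonded to N1. C2 and C3 each keep their hydrogen and share the other double bond, and the single bond C3-N1 links the two double bonds. The quaternary carbon keeps its methyl and methoxymethyl groups and stands between the methylene and C2.

A bond's progress is the share made of its change in Wiberg bond order from end to end of the path; the energies, electronic, in the gas phase, at B3LYP-D3(BJ)/def2-SVP, count from the minimum at the reactant end of the path.

This step's barrier is 7.7 kcal/mol and its reaction energy -34.8 kcal/mol.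

The saddle point has C6-N8 at 1.82 Å (bond order 0.56) and N7-C2 at 1.85 Å (bond order 0.57).

On the mean the two breaking bonds have come 40% of their way at the saddle point; the 376 steps of its class computed alike show a median of 39%, eight of ten between 36% and 42%: this step lies inside that span.

Halved at the median of their reaction energies, -35.3 kcal/mol, these steps show a median of 38% at the saddle points of the more downhill half and of 39% in the other half: within a point of each other: in this class the two halves do not part; this step is of the less downhill half.

Its class beside two others computed alike, in the order of their median reaction energies; each gives that median and the median of how far the bonds have come at the saddle points: this step's class, 376 steps: -35.3 kcal/mol, 39%; a propargyl Claisen-type [3,3]-sigmatropic rearrangement to an allene, 206 steps: -23.6 kcal/mol, 39%; a ring opening of an aziridine to an azomethine ylide, 51 steps: -1.2 kcal/mol, 58%.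

On a next step of this step's class allow for 3 points to either side of the class's median: eight of ten or more of its steps lie within that. At the more reliable ωB97M-V/def2-TZVP the median reaction energy for the ring opening of an aziridine to an azomethine ylide would be about +7 kcal/mol in place of -1.2 kcal/mol, so over half of the steps counted for it are uphill, not downhill.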